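Let us put both molecules on the board: `[CH:8]#[N+:4][CH2-:9]` and `C[C:6]#[C:7]c1ccccc1Cl`. In the chain of three heavy atoms, C9 is a methylene end with the formal negative charge, N4 carries the formal positive charge, and C8 is a carbon with one hydrogen, triple-bonded to N4. Across the triple bond of the alkyne we have C6, which carries a methyl group, and C7, which carries the benzene ring with its ortho chlorine.

Two ends have to meet two alkyne carbons, and we can see two ways of pairing them. Path 2 we draw as `[CH:8]#[N+:4][CH2-:9].C[C:6]#[C:7]c1ccccc1Cl>>C[C:6]1=[C:7](c2ccccc2Cl)[CH:8]=[N:4][CH2:9]1`: C8-C7 forms and C9-C6 forms, and we arrive at `CC1=C(c2ccccc2Cl)C=NC1`. Path 1 we draw as `[CH:8]#[N+:4][CH2-:9].C[C:6]#[C:7]c1ccccc1Cl>>C[C:6]1=[C:7](c2ccccc2Cl)[CH2:9][N:4]=[CH:8]1`: C8-C6 forms and C9-C7 forms, and we arrive at `C[C:6]1=[C:7](c2ccccc2Cl)[CH2:9][N:4]=[CH:8]1`. Each product holds a five-membered ring. In both we find C6 and C7 joined by a double bond, N4 double-bonded to C8, and C9 as a ring methylene. What differs is the neighbour of C8: on path 2 it is the ring-bearing C7, on path 1 the methyl-bearing C6.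

Now, what would one expect from these drawings alone? The forecaster reasoned that C9 would act as the nucleophilic end and that C8 would act as the electrophilic end, which is probably mistaken, as the nucleophilic end of this nitrile ylide is usually held to be C8. It thought that a nucleophile should attack the remote carbon C6 because the ring on C7 could delocalize the developing charge. The forecaster argued that path 2 would match both ends, as it had assigned them, to this polarization. It reasoned that path 1 would force a mismatch that should raise the barrier. The forecaster expected that path 2 would have the lower barrier, and it guessed at the size of the gap.

Unless something else is named, an energy here is an electronic energy at ωB97M-V/def2-TZVP on geometries from B3LYP-D3(BJ)/def2-SVP in the gas phase, and a barrier is counted from the separated molecules. As to the order of the two barriers, the blind forecast that path 2 would have the lower barrier does not hold: the barrier in electronic energy above the separated molecules at ωB97M-V/def2-TZVP//B3LYP-D3(BJ)/def2-SVP in the gas phase on path 2, 10.4 kcal/mol, is higher than that on path 1, 9.2 kcal/mol. The blind forecast of 2.5 kcal/mol for the gap by which path 2 would lie below the other, both barriers taken in electronic energy above the separated molecules at ωB97M-V/def2-TZVP//B3LYP-D3(BJ)/def2-SVP in the gas phase, came out 3.7 kcal/mol too large.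

Now we walk each path to its saddle point. We start with path 2, where the methyl-bearing C6 meets C9 and the ring-bearing C7 meets C8. In the optimised structure, C8-C7 at the transition state of path 2, 2.48 Å, is longer than C9-C6, 2.41 Å. Path 1 pairs the atoms the other way, with C6 meeting C8 and C7 meeting C9. The computed saddle point of this path has its own two distances: C9-C7 at the transition state of path 1, 2.55 Å, is longer than C8-C6, 2.32 Å.

How far have the two saddle points come along their paths? The transition state is early in both paths. By bond order is meant the Wiberg bond order in the IAO basis, at B3LYP-D3(BJ)/def2-SVP. With that meaning fixed, we can compare what the two forming bonds have done on each path: the two paths are about the same in the mean share of their change in bond order that the two forming bonds have made and the synchronicity, all at the transition state.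

What else can we set beside the barriers? A second pair goes on the board from the geometry calculation: the barrier in electronic energy above the separated molecules at B3LYP-D3(BJ)/def2-SVP in the gas phase on path 1, 6.0 kcal/mol, is lower than that on path 2, 7.7 kcal/mol. Then we look to the far side of the reaction, the two ring products: the reaction energy in electronic energy between the separate, relaxed molecules of the two sides at ωB97M-V/def2-TZVP//B3LYP-D3(BJ)/def2-SVP in the gas phase on path 2, -93.5 kcal/mol, and that on path 1, -93.1 kcal/mol, are about the same.

We return to the pair of barriers we began from, and the calculation sets the two saddle points side by side: the barrier in electronic energy above the separated molecules at ωB97M-V/def2-TZVP//B3LYP-D3(BJ)/def2-SVP in the gas phase of path 1 lies 1.2 kcal/mol below that of path 2. Path 1 is favoured over path 2, of the paths computed.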